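Faced with `C1(C)(C)Oc2ccc(cc2[C@H]([C@H:3]1O)N/C(=N\CC)NC#N)C#N.c12c(C(=O)[N:6]([O:5])C2=O)cccc1>>CC1(C)Oc2ccc(C#N)cc2[C@H]([C:3]1O)N/C(=N\CC)NC#N.C1(=O)[N:6](C(c2ccccc12)=O)[OH:5]`, the forecaster reasoned that the electrophilic oxygen-centred radical of the phthalimide oxyl would take H3 from the carbinol carbon C3, and that a carbon radical would remain at C3. This is a hydrogen atom transfer to the phthalimide N-oxyl radical. In the substrate, C3 bears the hydroxyl group and H3. In the phthalimide oxyl, O5 is bonded to N6, and that nitrogen lies between the two carbonyl groups. The forecaster saw the drawings, the changing bonds, the method and what was asked, and no number.

The forecaster judged that the cost of the step would lie in stretching C3-H3 during the growth of H3-O5. It reasoned that the hydroxyl group on C3 would weaken the breaking bond because its oxygen lone pair would donate into the developing radical centre. The forecaster also expected that group to offset the polar demand of the abstractor. The two methyl groups on one neighbour of C3 and the cyanoguanidine group on the other should hinder the approach of the flat radical. The forecaster assumed that attractive contacts from the hydroxyl group or the guanidine nitrogen-hydrogen groups to the oxyl or carbonyl oxygens would stabilise the partners before reaction. It reasoned that part of this stabilisation would be given up in a nearly linear carbon-hydrogen-oxygen arrangement, and that this would raise the barrier. The forecaster expected a slightly late transition state, with C3-H3 stretched and H3-O5 a little shorter than it.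

Energies and geometries were computed with a neural network potential, OrbMol v2. The potential was fitted to ωB97M-V/def2-TZVPD. A small network trained on related steps at the potential's target DFT level corrected the electronic energies. Energies are gas-phase electronic energy, measured from the complex of the two partners. This step carries a barrier that comes to 24.8 kcal/mol; the blind guess of 15.0 kcal/mol for the barrier lies 9.8 kcal/mol under the calculated value. For the overall change the computation finds an energy change of 17.6 kcal/mol, between the path's two minima, with the products still together as one complex. Just one starting conformer and arrangement of the partners was followed.

Now the geometry, beginning with the bond that breaks, for which the optimised structures have C3-H3 at 1.09 Å at the path's reactant end and C3-H3 measuring 1.34 Å at the transition state. The forecast of 1.31 Å for C3-H3 is 0.03 Å shorter than the calculated value. On the side of the phthalimide oxyl, the nitrogen-oxygen bond appears as N6-O5 measuring 1.25 Å in the path's first minimum, N6-O5 measuring 1.33 Å in the transition structure and N6-O5 measuring 1.36 Å at the product end of the path. The bond that forms comes next, with H3-O5 measuring 0.98 Å at the product end of the path and H3-O5 measuring 1.20 Å in the transition structure. The guess of 1.21 Å for H3-O5 is 0.01 Å longer than the calculated value. Zero-point energy is not part of the electronic energies, while a hydrogen moves in this step. Not drawn is a hydrogen bond at all three points, from a hydrogen on nitrogen that stays on its atom to a carbonyl oxygen (two bonds from N6).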